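Question: for the addition of `[O-:9][N+:3]#[C:8]c1cccc(F)c1` to `[CH2:2]=[CH:6]SC`, how high is the barrier at each of the levels applied to it, and how does each single-point level shift it against the level of the geometry?

Answer. At the saddle point the reacting atoms form a ring of five atoms: C8, N3 and O9 from the nitrile oxide, C2 and C6 from the alkene. The labelled reaction is `Fc1cccc([C:8]#[N+:3][O-:9])c1.CS[CH:6]=[CH2:2]>>CS[C@H:6]1[O:9][N:3]=[C:8](c2cccc(F)c2)[CH2:2]1`. Reading the drawn structures, the carbon end C8 of the three-atom unit meets the methylene carbon C2, and C8-C2 forms. The oxygen end O9 meets C6, the carbon that carries the methylthio group, and O9-C6 forms. Inside the partners, C8-N3 drops to a double bond and C2-C6 drops to a single bond. The product `CS[C@@H:6]1[CH2:2][C:8](c2cccc(F)c2)=[N:3][O:9]1` holds the methylthio group on the ring carbon next to oxygen and the fluorophenyl group on C8.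

The saddle point and the minima on both sides were optimised at B3LYP-D3(BJ)/def2-SVP in the gas phase; every other level is a single point on those geometries. What does the climb cost at the level of the geometry, and what at the other two? The convention comes before the energies: barriers are counted from the separated molecules; unless something else is named they are given in electronic energy, in the gas phase, at B3LYP-D3(BJ)/def2-SVP.

The optimisation level yields a 5.2 kcal/mol barrier in electronic energy above the separated molecules at B3LYP-D3(BJ)/def2-SVP in the gas phase. The energy change of the whole step at that level is a -45.5 kcal/mol reaction energy in electronic energy between the separate, relaxed molecules of the two sides at B3LYP-D3(BJ)/def2-SVP in the gas phase.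

Next, on the same geometries, comes a 9.9 kcal/mol barrier in electronic energy above the separated molecules at ωB97X-D/def2-SVP//B3LYP-D3(BJ)/def2-SVP in the gas phase. As for the shift, going from B3LYP-D3(BJ)/def2-SVP to ωB97X-D/def2-SVP//B3LYP-D3(BJ)/def2-SVP, in electronic energy in the gas phase, raises the barrier, counted from the separated molecules, by 4.7 kcal/mol. For the step as a whole the calculation finds a -51.4 kcal/mol reaction energy in electronic energy between the separate, relaxed molecules of the two sides at ωB97X-D/def2-SVP//B3LYP-D3(BJ)/def2-SVP in the gas phase.

The remaining level comes to a 10.8 kcal/mol barrier in electronic energy above the separated molecules at ωB97M-V/def2-TZVP//B3LYP-D3(BJ)/def2-SVP in the gas phase. Its reaction energy is a -52.1 kcal/mol reaction energy in electronic energy between the separate, relaxed molecules of the two sides at ωB97M-V/def2-TZVP//B3LYP-D3(BJ)/def2-SVP in the gas phase. Against the level of the geometry, going from B3LYP-D3(BJ)/def2-SVP to ωB97M-V/def2-TZVP//B3LYP-D3(BJ)/def2-SVP, in electronic energy in the gas phase, raises the barrier, counted from the separated molecules, by 5.6 kcal/mol.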